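`C[S@@:4](=[O:2])[CH2:6][CH2:9]c1ccc(C#N)cc1`

Start with what the drawing shows, and trust nothing beyond it. S4 carries a methyl group, the doubly bonded O2 and the methylene carbon C6, and it is drawn with a defined configuration. C6 is joined to C9. C9 carries H9, a second hydrogen and a benzene ring, and that ring bears a cyano group. Counted along the bonds, the chain from H9 to O2 runs H9, C9, C6, S4, O2. The reaction as drawn is `C[S@@:4](=[O:2])[CH2:6][CH2:9]c1ccc(C#N)cc1>>C[S:4][OH:2].N#Cc1ccc([CH:9]=[CH2:6])cc1`. As drawn, from left to right, this step is a sulfoxide syn elimination.

Compare the two sides atom by atom. H9-C9 breaks, C6-S4 breaks, H9-O2 forms, S4-O2 drops to a single bond, and C9-C6 rises to a double bond. On the right, S4 keeps its methyl group and O2, and O2 now carries the former H9. The benzene ring and its cyano group stay on C9 in the other fragment. Those are the drawn changes; the calculation has to say the rest.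

Two conventions apply from here on. The level is B3LYP-D3(BJ)/def2-SVP in the gas phase and the energies are given in electronic energy, unless something else is named; a barrier is counted from the minimum at the reactant end of the path. Likewise, charges are IAO charges and bond orders are Wiberg bond orders in the IAO basis.

Now to the atoms themselves: H9 and S4. How far does H9 stand from O2 near the start of the stretch, and what does C6-S4 look like there? At 1% of the stretch of the path in which the bonds change the electronic energy at B3LYP-D3(BJ)/def2-SVP in the gas phase is 5.3 kcal/mol above the minimum at the reactant end of the path, with H9-O2 at 1.96 Å (bond order 0.06), H9-C9 at 1.11 Å (0.86), C6-S4 at 1.94 Å (0.81).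

Where does the transition state lie? The transition state comes at 40% of the stretch of the path in which the bonds change. How high is it? The climb comes out as a barrier of 21.1 kcal/mol in electronic energy above the minimum at the reactant end of the path at B3LYP-D3(BJ)/def2-SVP in the gas phase. Beside it stands a barrier of 31.3 kcal/mol in electronic energy above the minimum at the reactant end of the path at ωB97M-V/def2-TZVP//B3LYP-D3(BJ)/def2-SVP in the gas phase.

How far have all the bond changes come at that point? Judged by how far the bond changes have come at the transition state, 49% on average (under 40% early, over 60% late), the transition state is central; the per cent of the stretch says where it lies on the way, which is another measure.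

H9 is the atom that passes between two partners. Do H9-C9 and H9-O2 change together, or one after the other? Along the path H9-C9 and H9-O2 change together. Along the path the bonds change in one stage. And at the transition state, which of these two bonds has come further? At the transition state, H9-C9 and H9-O2 are about equally far along.

The sceptic's next check concerns the bonds to C9 and S4. What is left of H9-C9 and C6-S4 beyond the transition state? At 77% of the stretch of the path in which the bonds change the electronic energy at B3LYP-D3(BJ)/def2-SVP in the gas phase is 8.5 kcal/mol above the minimum at the reactant end of the path, with H9-O2 at 0.99 Å (bond order 0.79), H9-C9 at 1.90 Å (0.07), C6-S4 at 2.62 Å (0.16). At 77% of that stretch the path is not yet at its end: the energy there lies 7.1 kcal/mol above the minimum at the product end of the path. The step closes with a reaction energy of 1.4 kcal/mol in electronic energy between the minima at the two ends of the path at B3LYP-D3(BJ)/def2-SVP in the gas phase. Oxidised sulfur needs a larger basis than def2-SVP. This step's reaction energy is better taken from ωB97M-V/def2-TZVP, which on the same geometries gives +11.0 kcal/mol.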